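How high is the barrier of this step, when one saddle point can be quoted as several different numbers?

Let us begin with the groups on the reacting atoms in `CC(=O)[N-:9]/[N+:3](C)=[N:2]/C(F)(F)F.FC(F)[C:6]#[CH:5]>>CC(=O)[N:9]1[N:3](C)[N:2](C(F)(F)F)[CH:5]=[C:6]1C(F)F`. N9 carries the acetyl group and the formal negative charge. N3 carries a methyl group and the formal positive charge, and N2 carries the trifluoromethyl group. On the other molecule, C5 is the terminal carbon with its hydrogen, and C6 carries the difluoromethyl group. The step drawn here, read from left to right, is a 1,3-dipolar cycloaddition of an azimine to an alkyne. The new bonds N2-C5 and N9-C6 close a ring of five atoms, and N2-N3 drops to a single bond.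

Now consider what a forecaster made of these groups. The forecaster reasoned that the acetyl group would draw the negative charge of N9 into its carbonyl and weaken N9 as a nucleophile. It expected the trifluoromethyl group to pull density away from N2 and the difluoromethyl group to lower both frontier orbitals of the alkyne. The forecaster concluded that both partners were poor in electrons, so the orbital interaction should be unfavourable and the barrier should lie toward the upper end. The forecaster expected the change of a triple bond into a double bond and two new bonds to run strongly downhill. It expected that gain to be tempered by the lost delocalisation into the acetyl group and by repelling lone pairs on three adjacent nitrogens. The forecaster concluded that the reaction should be clearly exothermic but not extreme.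

Let us turn to the calculation, where energies are given in electronic energy at ωB97M-V/def2-TZVP//B3LYP-D3(BJ)/def2-SVP in the gas phase, unless something else is named, and a barrier is counted from the separated molecules. The saddle point has a barrier in electronic energy above the separated molecules at ωB97M-V/def2-TZVP//B3LYP-D3(BJ)/def2-SVP in the gas phase that comes to 9.7 kcal/mol. The blind forecast of 20.0 kcal/mol for the barrier in electronic energy above the separated molecules at ωB97M-V/def2-TZVP//B3LYP-D3(BJ)/def2-SVP in the gas phase was 10.3 kcal/mol too high.

That figure is a bare electronic energy. Zero-point energy is the vibrational energy that a molecule keeps even in its lowest state. With it included, the saddle point shows a barrier in electronic energy with zero-point energy above the separated molecules at ωB97M-V/def2-TZVP//B3LYP-D3(BJ)/def2-SVP in the gas phase that comes to 10.6 kcal/mol. Enthalpy brings a barrier in enthalpy above the separated molecules at ωB97M-V/def2-TZVP//B3LYP-D3(BJ)/def2-SVP in the gas phase that comes to 10.2 kcal/mol. Free energy brings a barrier in free energy (harmonic, 1 atm) above the separated molecules at ωB97M-V/def2-TZVP//B3LYP-D3(BJ)/def2-SVP in the gas phase that comes to 23.8 kcal/mol. The treatment of the low modes brings a barrier in free energy (low modes after Grimme, 1 atm) above the separated molecules at ωB97M-V/def2-TZVP//B3LYP-D3(BJ)/def2-SVP in the gas phase that comes to 24.6 kcal/mol. The standard state is the remaining choice, and the harmonic treatment then comes with a barrier in free energy (harmonic, 1 M) above the separated molecules at ωB97M-V/def2-TZVP//B3LYP-D3(BJ)/def2-SVP in the gas phase that comes to 21.9 kcal/mol. The treatment after Grimme comes with a barrier in free energy (low modes after Grimme, 1 M) above the separated molecules at ωB97M-V/def2-TZVP//B3LYP-D3(BJ)/def2-SVP in the gas phase that comes to 22.7 kcal/mol.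

Turning to the level of theory, with the saddle point and the minima on both sides kept as optimised at B3LYP-D3(BJ)/def2-SVP, the barrier in electronic energy above the separated molecules in the gas phase comes to 3.6 kcal/mol at B3LYP-D3(BJ)/def2-SVP, 2.6 kcal/mol at B3LYP-D3(BJ)/6-31G(d), 10.1 kcal/mol at ωB97X-D/6-311+G(d,p), 12.2 kcal/mol at ωB97X-D/def2-TZVP and 9.7 kcal/mol at ωB97M-V/def2-TZVP. Measured against the level of the geometry itself, in electronic energy in the gas phase, the change from B3LYP-D3(BJ)/def2-SVP to ωB97X-D/6-311+G(d,p)//B3LYP-D3(BJ)/def2-SVP raises the barrier, counted from the separated molecules, by 6.5 kcal/mol. For the second functional's other basis set, in electronic energy in the gas phase, the change from B3LYP-D3(BJ)/def2-SVP to ωB97X-D/def2-TZVP//B3LYP-D3(BJ)/def2-SVP raises the barrier, counted from the separated molecules, by 8.6 kcal/mol.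

Solvent models come last. With the first solvent, going from the gas phase to a conductor-like polarizable continuum model of toluene at B3LYP-D3(BJ)/def2-SVP, in electronic energy, raises the barrier, counted from the separated molecules, by 2.1 kcal/mol, while going from the gas phase to the SMD (solvation model based on density) continuum model of toluene at B3LYP-D3(BJ)/def2-SVP, in electronic energy, raises the barrier, counted from the separated molecules, by 1.1 kcal/mol. With the second solvent, going from the gas phase to a conductor-like polarizable continuum model of acetonitrile at B3LYP-D3(BJ)/def2-SVP, in electronic energy, raises the barrier, counted from the separated molecules, by 3.8 kcal/mol, while going from the gas phase to the SMD (solvation model based on density) continuum model of acetonitrile at B3LYP-D3(BJ)/def2-SVP, in electronic energy, raises the barrier, counted from the separated molecules, by 3.0 kcal/mol.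

Where does the step lead? The step has a -62.6 kcal/mol reaction energy in electronic energy between the minima at the two ends of the path at ωB97M-V/def2-TZVP//B3LYP-D3(BJ)/def2-SVP in the gas phase. It also has a -61.1 kcal/mol reaction energy in electronic energy between the minima at the two ends of the path at B3LYP-D3(BJ)/def2-SVP in the gas phase. The calculation adds a -70.3 kcal/mol reaction energy in electronic energy between the separate, relaxed molecules of the two sides at ωB97M-V/def2-TZVP//B3LYP-D3(BJ)/def2-SVP in the gas phase. The blind forecast of -38.0 kcal/mol for the reaction energy in electronic energy between the separate, relaxed molecules of the two sides at ωB97M-V/def2-TZVP//B3LYP-D3(BJ)/def2-SVP in the gas phase was 32.3 kcal/mol too high.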